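Two paths leave one starting structure, and a sceptic begins by writing down what is actually on the page. The reactant is `CC(=O)O[C:2]1=[CH:6][C:3](=O)[C@H:1]1C`. Read the labels round the ring: C1, C2, C6 and C3 make a four-membered ring. C2 carries the acetoxy group and is doubly bonded to C6, C3 is the carbonyl carbon, and C1 is a stereocentre with a methyl group and one hydrogen.

Drawn in full, the step on the path to the Z-alkene is `CC(=O)O[C:2]1=[CH:6][C:3](=O)[C@H:1]1C>>CC(=O)O/[C:2]([CH:6]=[C:3]=O)=[CH:1]\C`. On the path to the E-alkene it is `CC(=O)O[C:2]1=[CH:6][C:3](=O)[C@H:1]1C>>CC(=O)O/[C:2]([CH:6]=[C:3]=O)=[CH:1]/C`. Compare the two drawings bond by bond. In each, C3-C1 breaks and the ring opens. In each, C3-C6 rises to a double bond, C2-C1 rises to a double bond, and C6-C2 drops to a single bond. One bond breaks on each path, and it is the same bond. What differs is the arrangement about C2-C1: the Z-alkene `C/C=C(/C=C=O)OC(C)=O` on one path, the E-alkene `C/C=C(\C=C=O)OC(C)=O` on the other. The paths go by those names, and the list of bonds gives no other way to tell them apart.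

That leaves three things to be known. How far along the path does each transition state stand? How high is each barrier above the shared reactant? And do the two transition states differ in the bond that breaks? The drawings answer none of these.

Position needs a measure of how far a bond has changed, and here the bond orders are of Wiberg's kind, in the IAO basis, at B3LYP-D3(BJ)/def2-SVP. Where does the saddle point stand between the ring and the open chain? In the calculation, the transition state is central in both paths.

Position says nothing about height, and height needs a common zero. Both paths start from the same reactant, and one zero serves both. By convention here, unless something else is named, barriers are counted from the reactant at its lowest located minimum and given in electronic energy, in the gas phase, at ωB97M-V/def2-TZVP//B3LYP-D3(BJ)/def2-SVP.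

How high does each transition state stand? From the E-alkene path to the Z-alkene path the barrier in electronic energy above the reactant at its lowest located minimum at ωB97M-V/def2-TZVP//B3LYP-D3(BJ)/def2-SVP in the gas phase goes down by 3.3 kcal/mol, from 29.9 kcal/mol to 26.6 kcal/mol. For the two rival paths, the verdict of these numbers is plain: the Z-alkene path is favoured over the E-alkene path, of the paths computed.

A gap between two transition states asks to be traced. Do the two saddle points differ in the bond that breaks? The two paths are about the same in the C3-C1 distance and the share of its change in bond order that C3-C1 has made, all at the transition state.

Does the gap come with the ends of the paths, the two alkenes themselves? Next, then, the two products: the reaction energy in electronic energy between the reactant and the product, each at its lowest located minimum at ωB97M-V/def2-TZVP//B3LYP-D3(BJ)/def2-SVP in the gas phase on the E-alkene path, 2.1 kcal/mol, and that on the Z-alkene path, 3.0 kcal/mol, are about the same.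

One method alone is thin ground for a sceptic. What do the two paths show at the level on which the geometries were optimised? The barrier in electronic energy above the reactant at its lowest located minimum at B3LYP-D3(BJ)/def2-SVP in the gas phase on the Z-alkene path, 23.0 kcal/mol, is lower than that on the E-alkene path, 26.5 kcal/mol.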